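Which bonds change in the step below, and how high is its barrier? In the azine `COC(=O)[c:6]1[n:8][n:7][cH:3][n:11][n:2]1` the six-membered ring holds four nitrogen atoms and two carbon atoms, C6 and C3, and a pair of bonded nitrogen atoms links these two carbons on each side of the ring; C6 carries a methyl ester group and C3 a hydrogen. In the alkyne `CC(C)[C:4]#[CH:10]` C4 carries an isopropyl group and C10, the terminal carbon, a hydrogen. The step as drawn is `COC(=O)[c:6]1[n:8][n:7][cH:3][n:11][n:2]1.CC(C)[C:4]#[CH:10]>>COC(=O)[C@:6]12[N:8]=[N:7][C@H:3]([N:11]=[N:2]1)[C:4](C(C)C)=[CH:10]2`. The step drawn here, read from left to right, is a Diels-Alder reaction of an azine with an alkyne.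

The reacting atoms are the two ring carbons of the azine and the two carbons of the triple bond. Two bonds form: C6-C10 joins the ester-bearing carbon to the terminal alkyne carbon, and C3-C4 joins the ring carbon with the hydrogen to the alkyne carbon with the isopropyl group. Inside the ring, C6-N2, C6-N8, N11-C3 and N7-C3 each drop to a single bond, while N2-N11 and N8-N7 each rise to a double bond. C10-C4, a triple bond in the alkyne, is a double bond in the product. That product is bicyclic: C6 and C3 are now bridgeheads, linked by three bridges of two atoms each, and each of these two carbons bears four single bonds.

In the steps of this class two molecules meet at the saddle point; either barrier is a height above the separated molecules; energies, harmonic frequencies and geometries are from B3LYP-D3(BJ)/def2-SVP, gas phase. The energy that vibrations keep at absolute zero, the zero-point energy, differs between starting point and saddle point: that difference is added to the electronic barrier. A barrier of 10.1 kcal/mol with zero-point energy stands beside this step's electronic barrier of 9.0 kcal/mol: the correction is +1.1 kcal/mol. In the 182 steps counted for this class the median correction is +1.1 kcal/mol, four in five from +0.8 kcal/mol to +1.5 kcal/mol; this step's correction lies inside that range. On a further step of the class add 1.1 kcal/mol to the electronic barrier and keep a margin of 0.4 kcal/mol: that held in at least four of five counted steps. 9.0 kcal/mol plus 1.1 kcal/mol makes 10.1 kcal/mol; computed: 10.1 kcal/mol; the gap, 0.0 kcal/mol, lies inside the margin.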